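`F[C:2][Cl:7].C[SiH:6](C)c1cccc(F)c1`

I have to make C2-Si6 and C2-H6 and break Si6-H6. That is the job in `F[C:2][Cl:7].C[SiH:6](C)c1cccc(F)c1>>C[Si:6](C)(c1cccc(F)c1)[C@@H:2](F)[Cl:7]`. Two bonds form, one breaks, and H6 is the atom that changes partner. Now I read the two partners one at a time. `F[C:2][Cl:7]` is small: C2 carries one fluorine and Cl7, and those are its two neighbours. `C[SiH:6](C)c1cccc(F)c1` is the hydrosilane: Si6 has four neighbours, namely two methyl groups, a benzene ring with one fluorine on it, and H6. I check the other side. In `C[Si:6](C)(c1cccc(F)c1)[C@@H:2](F)[Cl:7]` C2 has four neighbours: Si6, the former H6, fluorine and Cl7. Si6 still has its two methyl groups and its ring, and C2 stands where H6 stood. C2 bears four different groups, so it is a stereocentre as drawn. The ring takes part in none of the bonds I named. I commit to that bookkeeping.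

As drawn, from left to right, this step is an insertion of a singlet carbene into the Si-H bond of a hydrosilane.

The path has a single stage. So I walk one path. Two conventions come next, and I fix them now. What follows is electronic energy at B3LYP-D3(BJ)/def2-SVP in the gas phase, with each barrier counted from the complex of the two partners, wherever nothing else is named. By bond order is meant the Wiberg bond order in the IAO basis, by charge the IAO charge.

I take the three atoms C2, Si6 and H6 as my markers. How do they stand near the start of the stretch? Once 1% of the stretch of the path in which the bonds change lies behind, the electronic energy at B3LYP-D3(BJ)/def2-SVP in the gas phase has come to 3.6 kcal/mol above the complex of the two partners; C2-Si6 measures 3.07 Å (bond order 0.05), C2-H6 measures 2.36 Å (0.04), Si6-H6 measures 1.50 Å (0.87).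

I note those values and commit to the same three labels from here on. Where does the transition state lie? The transition state is reached at 65% of the stretch of the path in which the bonds change. How far have the bonds come at that point? Early or late is judged here by the bond orders: on average the three forming and breaking bonds have come 37% of their way at the transition state (early under 40%, late over 60%), which makes it early; the place on the way, in per cent of the stretch, is a second measure.

Now the energy of that point. How high is the barrier? The calculation gives a barrier of 8.6 kcal/mol above the complex of the two partners, in electronic energy at B3LYP-D3(BJ)/def2-SVP in the gas phase. Beside it stands a barrier of 8.6 kcal/mol above the complex of the two partners, in electronic energy at ωB97M-V/def2-TZVP//B3LYP-D3(BJ)/def2-SVP in the gas phase.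

I go back to the three labels. What do C2-Si6, C2-H6 and Si6-H6 measure past the transition state? Once 97% of the stretch of the path in which the bonds change lies behind, the electronic energy at B3LYP-D3(BJ)/def2-SVP in the gas phase has come to 22.4 kcal/mol below the complex of the two partners; C2-Si6 measures 2.02 Å (bond order 0.73), C2-H6 measures 1.13 Å (0.91), Si6-H6 measures 2.11 Å (0.04).

Mind this: the point at 97% of that stretch is not the path's end: its energy stands 45.8 kcal/mol above the minimum at the product end of the path. The whole step carries a reaction energy of -68.2 kcal/mol between the minima at the two ends of the path, in electronic energy at B3LYP-D3(BJ)/def2-SVP in the gas phase.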